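`c1ccc([S@:1]([S:5][CH3:3])=[O:2])nc1>>[CH2:3]=[S:5].c1ccc([S:1][OH:2])nc1`

`N#CC[S@:1]([S:5][CH3:3])=[O:2]>>[CH2:3]=[S:5].N#CC[S:1][OH:2]`

Each of the two reactions drawn here, read from left to right, is a syn elimination of a thiosulfinate over five centres, giving a thiocarbonyl compound and a sulfenic acid.

The single change between the two structures is the group on S1: a pyridine ring in the 2-pyridyl member, a cyanomethyl group in the cyanomethyl member. In the 2-pyridyl member, S1 is bonded to a carbon of a six-membered ring, and the ring nitrogen stands next to that carbon. In the cyanomethyl member, S1 is bonded to a methylene carbon that carries the cyano group. The rest of each reactant is the same: S1 also carries O2, drawn with a double bond, and S5, and S5 carries a methyl group, with C3 as its carbon and H3 as one of its hydrogens.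

In both reactions, H3-O2 forms, H3-C3 breaks and S5-S1 breaks. C3-S5 rises to a double bond, and S1-O2 drops to a single bond. The atoms S1, O2, H3, C3 and S5 make up the ring of five atoms at the transition state. The varied group sits directly on S1, an atom that loses a bond, and the bond joining the group to S1 stays in place. Each reaction gives the same thiocarbonyl compound, made of C3 and S5 with two hydrogens, and a sulfenic acid that keeps the varied group on S1, with S1 bonded to O2 and O2 to the former H3.

No structure is optimised anew in the solvent model: the geometries are the gas-phase ones; a barrier means, for both members, the height above the reactant at its lowest located minimum; which barrier is the lower is said only for gaps over 1.0 kcal/mol; all barriers here are electronic energies from one level, B3LYP-D3(BJ)/def2-SVP.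

The 2-pyridyl member comes to a barrier of 16.6 kcal/mol in the gas phase, the cyanomethyl member to one of 18.9 kcal/mol: the 2-pyridyl member has the lower barrier, by 2.3 kcal/mol.

For the 2-pyridyl member the barrier in a conductor-like polarizable continuum model of toluene is 17.4 kcal/mol, for the cyanomethyl member it is 19.4 kcal/mol, a gap of 2.0 kcal/mol with the 2-pyridyl member as the lower.

The barriers move by +0.8 kcal/mol for the 2-pyridyl member and by +0.5 kcal/mol for the cyanomethyl member between the gas phase and the conductor-like model of toluene; the gap between the two, counted as the cyanomethyl member's barrier less the 2-pyridyl member's, changes from +2.3 kcal/mol to +2.0 kcal/mol, by 0.3 kcal/mol.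

For the 79 pairs counted in this class, which 61 reactions make up, barriers move by 0.5 kcal/mol in the median, gaps by 0.2 kcal/mol, each taken without its sign; in eight of ten pairs the gap moves by 0.4 kcal/mol at most; counted over the 40 pairs whose gap is called in the gas phase: the same order in the conductor-like model of toluene in 36, the other order in none, too close to call in 4; the count takes in this pair too.

Should a further pair of this class come up, the gap in the conductor-like model of toluene is estimated as the gap in the gas phase, plus or minus 0.4 kcal/mol in eight cases of ten; against a gap's 0.2 kcal/mol, a barrier's own median move is 0.5 kcal/mol: twice as much or more; these numbers are on the change of medium alone, not on how true the continuum model is.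

The gap of this pair moves by 0.3 kcal/mol, which lies within the 0.4 kcal/mol that covers eight cases of ten; the order of the two holds, with the 2-pyridyl member the lower in the gas phase as in the conductor-like model of toluene.

How often such an estimate holds was counted on some computed cases of the class; for further cases it may hold less often.

Oxidised sulfur needs a larger basis than def2-SVP. B3LYP-D3(BJ)/def2-SVP puts the gas-phase barriers too low: on the same geometries ωB97M-V/def2-TZVP gives 28.0 kcal/mol for the 2-pyridyl member and 29.5 kcal/mol for the cyanomethyl member.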